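`N#C[C:6]1=[C:1](c2ccncc2)[O:9][C:10](=[O:2])[C:5]1=[O:8]`

Notes for later, on this one saddle point only.

Start with the reactant. Its ring has five atoms: C6, C1, O9, C10 and C5. C6 carries the cyano group and C1 carries a pyridyl group, and these two ring carbons are joined by a double bond. O9 is the ring oxygen, bonded to C1 and C10. C10 holds O2 as a carbonyl group, C5 holds O8 as a carbonyl group, and these two carbonyl carbons are bonded to each other. The whole step as drawn: `N#C[C:6]1=[C:1](c2ccncc2)[O:9][C:10](=[O:2])[C:5]1=[O:8]>>N#C[C:6]([C:1](c1ccncc1)=[O:9])=[C:5]=[O:8].[C-:10]#[O+:2]`. As drawn, from left to right, this step is a loss of carbon monoxide from a furan-2,3-dione to an alpha-oxoketene.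

Reading across the arrow, two bonds break, O9-C10 and C10-C5, and C10 leaves with O2 as carbon monoxide. O9-C1 rises to a double bond, C6-C1 drops to a single bond, C5-C6 rises to a double bond, and C10-O2 rises to a triple bond. On the right, C6 still carries the cyano group and C1 still carries the pyridyl group, with O9 now a ketone oxygen and C5 the ketene carbon between C6 and O8.

The saddle point and the minima on both sides were optimised at B3LYP-D3(BJ)/def2-SVP; every other level in these notes is a single point on those geometries. The level is B3LYP-D3(BJ)/def2-SVP in the gas phase, the energies are given in electronic energy and a barrier is counted from the reactant at its lowest located minimum, unless something else is named. Three things stay open. What does each other level do to the barrier? How high is the barrier at each level? What does the reaction energy come to at each level?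

Shifts come first, beginning with the dispersion term: at B3LYP-D3(BJ)/def2-SVP, in electronic energy, the D3(BJ) dispersion term moves the barrier, counted from the reactant at its lowest located minimum, by 0.6 kcal/mol: the two values count as about the same. Now a change of basis set: going from B3LYP-D3(BJ)/def2-SVP to B3LYP-D3(BJ)/6-31G(d)//B3LYP-D3(BJ)/def2-SVP, in electronic energy in the gas phase, lowers the barrier, counted from the reactant at its lowest located minimum, by 1.6 kcal/mol. With the second basis set in these notes, going from B3LYP-D3(BJ)/def2-SVP to B3LYP-D3(BJ)/def2-TZVP//B3LYP-D3(BJ)/def2-SVP, in electronic energy in the gas phase, lowers the barrier, counted from the reactant at its lowest located minimum, by 4.1 kcal/mol. For a change of functional and basis set in the same move, going from B3LYP-D3(BJ)/def2-SVP to PBE0-D3(BJ)/def2-TZVP//B3LYP-D3(BJ)/def2-SVP, in electronic energy in the gas phase, raises the barrier, counted from the reactant at its lowest located minimum, by 3.7 kcal/mol.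

Now the barriers themselves, in the same order of levels: on the geometries optimised at B3LYP-D3(BJ)/def2-SVP, the saddle point's and those of the minima on both sides, the barrier in electronic energy above the reactant at its lowest located minimum in the gas phase comes to 31.3 kcal/mol at B3LYP-D3(BJ)/def2-SVP, 31.9 kcal/mol at B3LYP/def2-SVP, 29.7 kcal/mol at B3LYP-D3(BJ)/6-31G(d), 27.2 kcal/mol at B3LYP-D3(BJ)/def2-TZVP and 35.0 kcal/mol at PBE0-D3(BJ)/def2-TZVP.

Last, the two sides of the step, with the ketene and carbon monoxide apart from each other. The step carries a reaction energy that comes to 25.6 kcal/mol between the separate, relaxed molecules of the two sides, in electronic energy at B3LYP-D3(BJ)/def2-SVP in the gas phase. Next in line is a reaction energy that comes to 22.6 kcal/mol between the separate, relaxed molecules of the two sides, in electronic energy at B3LYP/def2-SVP//B3LYP-D3(BJ)/def2-SVP in the gas phase. Then comes a reaction energy that comes to 25.3 kcal/mol between the separate, relaxed molecules of the two sides, in electronic energy at B3LYP-D3(BJ)/6-31G(d)//B3LYP-D3(BJ)/def2-SVP in the gas phase. The entry behind it is a reaction energy that comes to 18.6 kcal/mol between the separate, relaxed molecules of the two sides, in electronic energy at B3LYP-D3(BJ)/def2-TZVP//B3LYP-D3(BJ)/def2-SVP in the gas phase. The final entry is a reaction energy that comes to 27.8 kcal/mol between the separate, relaxed molecules of the two sides, in electronic energy at PBE0-D3(BJ)/def2-TZVP//B3LYP-D3(BJ)/def2-SVP in the gas phase.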